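`[c:8]1(-[n:6]2cn[c:1]([c:3]2-[c:7]2[c:10](c(cc[c:5]2[F:2])F)[F:4])[Cl:9])ccc(OC(F)(F)F)cc1`

I start with three rings. An imidazole sits in the middle. Its carbon C3 is bonded to C7 of a benzene ring that carries fluorines, and its neighbouring nitrogen N6 is bonded to C8 of a second benzene ring. That second ring holds a trifluoromethoxy group on the carbon opposite C8. Apart from C1, which bears a chlorine, the remaining imidazole atoms, a carbon and a nitrogen, carry no group. Here is my drawing: `[c:8]1(-[n:6]2cn[c:1]([c:3]2-[c:7]2[c:10](c(cc[c:5]2[F:2])F)[F:4])[Cl:9])ccc(OC(F)(F)F)cc1`.

I want one source for every number I use. Energies and structures come from OrbMol v2 (a neural network potential). My eye goes to the bond C7-C3, the moving part. The motion is a rotation about the bond linking two aromatic rings, through the flat form. I count the neighbours around that bond. Of the four atoms beside the axis, C1 bears a chlorine, N6 bears an aryl ring, C5 bears a fluorine and C10 bears a fluorine. A third fluorine sits on the ring carbon beside C10, away from the action.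

The drawing leaves me with questions. How far must the rings turn? Which atoms meet along the way? How tight do the contacts get? Does the aryl ring on N6 sit still? How tall is the barrier? Does the finish lie level with the outset?

I take them in order. At the outset the twist of one ring against the other is about 60°, at the top 6°, at the finish about 60°. At the top the torsion angle C5-C7-C3-C1 comes to 180°. In the flat form C5 lines up with N6, and C10 with C1. I picture each meeting in turn. Where C5 passes N6, the nearest approach is F2···C8 at 2.46 Å. At the top, where C10 meets C1, F4···Cl9 is down to 2.65 Å. N6-C8 turns as well on the way. I check the geometry at the hinge. C7-C3 moves from 1.46 Å through 1.49 Å at the top to 1.47 Å. The angle C10-C7-C3 runs from 121° through 123° at the top to 122°.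

Energies come next, and I note their pedigree first. The potential approximates ωB97M-V in def2-TZVPD. I fix my scale before reading anything off. Gas-phase electronic energy is meant, counted from the first minimum. The path then gives a climb of 21.5 kcal/mol to the saddle point. One initial conformer stands behind the barrier. I read the last point of the path. The end lies at 0.1 kcal/mol against the start, which counts as level. I end with the other direction of turning. The passage with C5 facing C1 was not computed.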